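Bonds to make and break, read from `COC(=O)c1ccc([S@:8]([CH2:3][CH3:1])=[O:5])cc1>>[CH2:1]=[CH2:3].COC(=O)c1ccc([S:8][OH:5])cc1`: H1-O5 forms, H1-C1 breaks, C3-S8 breaks, and C1-C3 rises to a double bond.

The step drawn here, read from left to right, is a sulfoxide syn elimination.

The left side is one molecule, `[CH3:1][CH2:3][S@:8](=[O:5])c1ccc(C(=O)OC)cc1`. It is a methyl ester of benzoic acid with a sulfinyl group on the ring carbon para to the ester group. The six-membered benzene ring carries these two substituents and nothing else. S8 has three drawn neighbours: a ring carbon, O5 through a double bond, and C3 of an ethyl group. The drawing gives S8 a stereo mark, so this is one enantiomer of the sulfoxide.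

Now the ethyl group, where the carbon side of the change lies. C3 is the methylene carbon on S8 and carries two hydrogens. C1 is the terminal methyl carbon and carries H1 and two further hydrogens. O5 has no hydrogen on the left, and S8 is its one neighbour. Walking along the drawn bonds gives the chain H1, C1, C3, S8, O5, with H1 at one end and its new partner O5 at the other. The two other hydrogens on C1 and the two on C3 stay where they are. The ring carbon stays on S8, and the ring and the ester group keep every bond as drawn.

The right side has two molecules. One is ethene, `[CH2:1]=[CH2:3]`, with two hydrogens on each of C1 and C3. The other is a sulfenic acid, `COC(=O)c1ccc([S:8][OH:5])cc1`, whose new feature is the hydroxyl group made of O5 and the former H1. S8 now bears two neighbours, the ring carbon and O5, the latter through a single bond as drawn, and it carries no stereo mark.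

B3LYP-D3(BJ)/def2-SVP for energies, geometries and harmonic frequencies alike, an ideal gas at 298.15 K and 1 atm; in this class one molecule passes through the saddle point, and barriers count from the reactant at its lowest located minimum. From electronic to Gibbs free energy a barrier adds three changes: zero-point energy, thermal enthalpy, and entropy times minus the temperature. A correction of -3.6 kcal/mol leads from 23.2 kcal/mol in electronic energy to 19.6 kcal/mol in free energy. 66 reactions counted for the class: a median correction of -4.0 kcal/mol, four in five between -4.8 kcal/mol and -3.1 kcal/mol; here it lies inside that range. A margin of 0.9 kcal/mol around the electronic barrier less 4.0 kcal/mol took in at least four in five of these reactions: keep it for a further reaction. Here: 19.2 kcal/mol with the median correction, 19.6 kcal/mol by the calculation: 0.4 kcal/mol apart, inside the margin. With the geometries unchanged, a better level, ωB97M-V/def2-TZVP, gives this step an electronic barrier of 35.4 kcal/mol.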